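Question: in the step `CNC[C:4](N)=[O:3].[H][H]>>CNC[CH:4](N)[OH:3]`, what happens at the reacting atoms, how far and which way is the barrier corrected between two kinds of energy, and what margin is to be kept on a further step of the same class?

The bonds change in a ring of four atoms at the saddle point: C4, O3, Ha and Hb. In this step, as in every member of its class, a carbon-hydrogen bond forms, a hydrogen-oxygen bond forms, a hydrogen-hydrogen bond breaks and a carbon-oxygen double bond becomes a single bond; the members are steps that start from two molecules, all from a public data set and recomputed here. Of a structure only the changing bonds, and which of them have an atom in common, decide on membership; 9 non-hydrogen atoms is the largest member's size.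

One molecule, `CNC[C:4](N)=[O:3]`, is a primary amide. Its carbonyl carbon C4 has three neighbours: the double-bonded O3, an amino group whose nitrogen carries two hydrogens, and a methylene carbon. That methylene carbon carries a methylamino group. O3 is joined to C4 alone and carries no hydrogen. The other molecule, `[H][H]`, is molecular hydrogen, its two atoms Ha and Hb joined to each other by a single bond and to nothing else. Ha-Hb breaks. C4-Hb forms at the carbonyl carbon, O3-Ha forms at the oxygen, and C4-O3 drops to a single bond. New in the product `CNC[CH:4](N)[OH:3]` are a hydroxyl group at O3 and a hydrogen at C4, which now bears four single bonds: to Hb, to the hydroxyl oxygen, to the amino nitrogen and to the methylene carbon.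

The two barriers are taken from the separated molecules; one level serves throughout, B3LYP-D3(BJ)/def2-SVP, for geometries and harmonic frequencies too; free energies are for ideal gases at 1 atm each, 298.15 K; in this class two molecules meet at the saddle point. A Gibbs free energy of activation adds to the electronic barrier the changes in zero-point energy, thermal enthalpy and, times minus the temperature, entropy. The electronic barrier of this step, 61.4 kcal/mol, becomes 70.5 kcal/mol in free energy: the correction amounts to +9.1 kcal/mol. Two molecules become one unit at the saddle point, so free motion turns into vibration: the entropy term alone comes to +9.2 kcal/mol. In the 44 steps counted for this class the median correction is +8.9 kcal/mol, four in five from +8.0 kcal/mol to +10.2 kcal/mol; this step's correction lies inside that range. A margin of 1.3 kcal/mol around the electronic barrier plus 8.9 kcal/mol took in at least four in five of these steps: keep it for a further step. Checked on this step itself: 70.3 kcal/mol from the rule, 70.5 kcal/mol from the calculation, a distance of 0.2 kcal/mol, inside the margin.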